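For the step `O=[S@:6]1[CH2:5][CH:2]=[CH:3][C@@H:4](c2ccc(Br)cc2)[O:1]1>>O=[S:6]=[O:1].Brc1ccc(/[CH:4]=[CH:3]/[CH:2]=[CH2:5])cc1`, how far along its path does the saddle point lie, and where does that place stand among the steps of its class?

C5-S6 breaks, C4-O1 breaks, C5-C2 rises to a double bond, C3-C4 rises to a double bond, O1-S6 rises to a double bond, and C2-C3 drops to a single bond. As drawn, from left to right, this step is a retro-hetero-Diels-Alder loss of sulfur dioxide from a sultine to a diene.

The reactant is a six-membered ring, and reading round it from sulfur gives S6, C5, C2, C3, C4 and O1, with O1 closing back onto S6. The ring holds one carbon-carbon double bond, between C2 and C3, and a single bond joins S6 to O1 as drawn. S6 has three neighbours: O1, C5 and an oxygen outside the ring, drawn with a double bond. That outer oxygen stays on S6 through the step, and with O1 it makes up the two oxygens of sulfur dioxide.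

The carbon atoms of the ring differ in what they carry. C5 is a methylene carbon with two hydrogens, placed between S6 and the alkene carbon C2. C2 and C3 carry one hydrogen each. C4 carries O1, one hydrogen and a para-bromophenyl group, a benzene ring with bromine opposite the point of attachment, and C4 is also bonded to C3. The bromine therefore stands on the benzene ring and on none of the atoms of the six-membered ring. S6 and C4 are both stereocentres as drawn.

Two molecules come out of the one ring. One is sulfur dioxide, in which S6 holds O1 and the outer oxygen. The other is the diene, an open chain running C5, C2, C3, C4. In this chain C5 is a terminal methylene end doubly bonded to C2, C2-C3 is the single bond in the middle, and C3 and C4 share a double bond drawn trans. The para-bromophenyl group remains on C4, at the far end of the chain from C5.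

Counted from the minimum at the reactant end of the path, the energies are electronic, at B3LYP-D3(BJ)/def2-SVP in the gas phase; how far a bond has come is measured by the share made of its change in Wiberg bond order from end to end of the path. 16.4 kcal/mol is the barrier, +4.4 kcal/mol the reaction energy. The saddle point in numbers: C5-S6 2.17 Å (bond order 0.48) and C4-O1 1.97 Å (bond order 0.40). At the saddle point the two breaking bonds have come 51% of their way on the mean; its class, 63 steps computed alike, has a median of 56%, with eight of ten from 52% to 57%: this step lies at the lower edge of that span, within a point of its end. Up to a reaction energy of +7.4 kcal/mol, their median, these steps make up the less uphill half, with saddle points at a median of 54%; the other half at 56%: in this class the bonds have come less far at the saddle points of the less uphill steps; this step is of the less uphill half. Over 116 classes computed alike the classes' saddle points lie at a median of 27% in the most downhill third of the classes, by their median reaction energies (-107.7 kcal/mol to -31.9 kcal/mol), of 40% in the middle third and of 51% in the third at the uphill end (-6.0 kcal/mol to +37.8 kcal/mol); this step's class, at +7.4 kcal/mol, stands in the last third; for related steps textbooks know this direction, the more downhill the earlier the saddle point, as the Hammond postulate. On a next step of this step's class allow for 4 points to either side of the class's median: eight of ten or more of its steps lie within that; less far the less uphill that next step is.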